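The question: which bonds change in `Brc1ccc([C:8]2=[CH:4][CH2:1][N:2]=[N:9][CH2:7]2)cc1>>Brc1ccc([C:8]([CH:4]=[CH2:1])=[CH2:7])cc1.[N:2]#[N:9]`, and how high is the barrier of this step?

In the reactant `Brc1ccc([C:8]2=[CH:4][CH2:1][N:2]=[N:9][CH2:7]2)cc1`, C8 carries a para-bromophenyl group and is doubly bonded to C4, which carries one hydrogen. C1 and C7 each carry two hydrogens, and each is bonded to one nitrogen of the double bond between N2 and N9. The ring has six atoms: C8, C4, C1, N2, N9 and C7.

As drawn, from left to right, this step is a retro-Diels-Alder loss of dinitrogen from a 3,6-dihydropyridazine to a diene.

Two bonds break, C1-N2 and C7-N9, and the ring opens. Of the two carbons that lose nitrogen, C7 is bonded to the aryl-bearing C8, and C1 is bonded to C4. The two nitrogen atoms leave as `[N:2]#[N:9]`, and N9-N2 rises to a triple bond. C1-C4 rises to a double bond. C8-C7 also rises to a double bond. C4-C8 drops to a single bond. C1 and C7 become the two ends of the diene `C=CC(=C)c1ccc(Br)cc1`.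

The level is B3LYP-D3(BJ)/def2-SVP throughout, and the kind of energy is electronic; every structure stays as optimised in the gas phase; a solvent model changes the energy alone; each barrier stands above the reactant at its lowest located minimum.

For this step a barrier of 10.0 kcal/mol in the gas phase stands beside one of 11.1 kcal/mol in a conductor-like polarizable continuum model of toluene: the change of medium shifts the barrier by +1.1 kcal/mol.

Across the 345 steps counted in this class, the median shift of the barrier is +1.0 kcal/mol; eight of ten lie between +0.5 kcal/mol and +1.2 kcal/mol; this step, itself counted, lies within that span.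

With a further step of the class in view, to get the barrier in the conductor-like model of toluene, add 1.0 kcal/mol to the one in the gas phase, the margin being 0.5 kcal/mol, the farthest that the span runs from its median; what the margin covers is the shift's spread among the counted steps, not a model's error.

With this step's own numbers the rule reads 10.0 kcal/mol plus 1.0 kcal/mol, or 11.0 kcal/mol, and the calculation in the conductor-like model of toluene has 11.1 kcal/mol, a distance of 0.1 kcal/mol, inside the margin; with nothing added the gap would be 1.1 kcal/mol.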